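`[CuH:4]<-1(<-[C:1]2N(c3c(cc(cc3C)C)C)C=CN2c2c(C)cc(C)cc2C)<-[CH2:3]=[CH:5]1CS/C=C(\n1c(=O)onc1C(=O)c1ccc(cc1)Cl)C`

The organic partner is a terminal alkene, held side-on to the copper atom Cu4 through C3 and C5, in this copper hydride alkene complex: `[CuH:4]<-1(<-[C:1]2N(c3c(cc(cc3C)C)C)C=CN2c2c(C)cc(C)cc2C)<-[CH2:3]=[CH:5]1CS/C=C(\n1c(=O)onc1C(=O)c1ccc(cc1)Cl)C>>[Cu:4]([C@@H:5]([CH3:3])CS/C=C(\n1c(=O)onc1C(c1ccc(cc1)Cl)=O)C)<-[C:1]1N(c2c(C)cc(C)cc2C)C=CN1c1c(cc(C)cc1C)C`. C3 is the terminal methylene carbon. C5 carries a methylene group that leads to a sulfur atom, and beyond the sulfur lie a second, methyl-bearing alkene and a five-membered ring with a chlorobenzoyl group. The ligands on Cu4 at the start include a dimesityl imidazolylidene carbene. The remaining partner on Cu4 is the hydride H4. As drawn, the step is an insertion of an alkene into a copper-hydrogen bond that leaves copper on the inner carbon. By the drawing, C3-H4 forms while Cu4-H4 and Cu4-C3 break. C3 becomes a methyl group, and C5 becomes a carbon holding copper, one hydrogen, that methyl and the side chain, in the single configuration given by the drawing. The structures and energies were produced by the neural network potential OrbMol v2; OrbMol v2 approximates ωB97M-V/def2-TZVPD, and a small network trained at that level on like steps corrected both geometries and energies. Which carbon of the alkene takes the hydride, and did the path itself decide this? The direction of addition was fixed by the drawing and not chosen by the calculation, and the direction that puts Cu4 on C3 is not part of this account. Could the second alkene or a carbonyl group take the hydride before the terminal alkene does? Whether the hydride would take another group of the molecule first was not examined. Does the step stand alone? This is one step of the cycle, from a complex taken as formed. Which spin state applies? The complex was treated as a singlet throughout. Now the shape, beginning with the bond that holds the hydride. Cu4-H4 goes from 1.58 Å at the start to 1.61 Å in the transition structure. C3-H4 is 1.59 Å at the transition state. The copper and alkene bonds come next. Cu4-C3 is 2.06 Å at the start and 2.02 Å at the transition state. At the start C5-C3 is 1.37 Å, at the saddle point 1.45 Å. The carbene bond gives the last length. Cu4-C1 is 1.92 Å in the transition structure. Bond lengths at the end are left out, as too few were checked. Numbers mean gas-phase electronic energy, counted from the first minimum. The step takes a climb of 14.0 kcal/mol to the saddle point. The path was traced from one initial conformer. The end lies 20.6 kcal/mol below the start. The profile also gives 34.6 kcal/mol for the reverse step. Zero-point energy is left out of the electronic energies, and a hydrogen moves in this step.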